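`COC(=O)[C:9]1=[C:8](C(F)F)[C@@H:7]2[CH:5]=[CH:2][C@H:4]1[CH2:10][CH2:3]2`

As drawn, the methyl ester group sits on C9, next to the reacting atom C4, and the difluoromethyl group sits on C8, next to the reacting atom C7, in `COC(=O)[C:9]1=[C:8](C(F)F)[C@@H:7]2[CH:5]=[CH:2][C@H:4]1[CH2:10][CH2:3]2>>COC(=O)[c:9]1[c:8](C(F)F)[cH:7][cH:5][cH:2][cH:4]1.[CH2:10]=[CH2:3]`. As drawn, from left to right, this step is a retro-Diels-Alder loss of an alkene from a bicyclooctadiene to an arene. On the left stands one molecule, a bicyclic diene with C4 and C7 as its bridgeheads, each carrying one hydrogen and each a stereocentre on this side of the arrow alone. Three two-carbon bridges link these bridgeheads: C9 and C8, joined by the substituted double bond; C2 and C5, joined by a double bond with hydrogens alone on its carbons; and C10 and C3, two methylene groups joined by a single bond. Any two of the bridges close a six-membered ring. On the right stand two molecules. One is ethene, made of C10 and C3. The other is a methyl benzoate with its difluoromethyl group on the ring carbon beside the ester-bearing one, and its benzene ring consists of C9, C8, C7, C5, C2 and C4. Two bonds break, C7-C3 and C4-C10, and no new bond joins atoms that were unbonded on the left. C10-C3 rises to a double bond. The four ring bonds C7-C8, C7-C5, C9-C4 and C4-C2, drawn single on the left, gain double-bond character in the benzene ring, and C8-C9 and C2-C5, drawn double on the left, become bonds of that same ring. Each reaction energy is the difference between the separate, relaxed molecules of the two sides: what the product side has, less what the reactant side has; in this class one molecule becomes two; the level is B3LYP-D3(BJ)/def2-SVP in the gas phase, for geometries and harmonic frequencies too. A correction of -4.7 kcal/mol leads from this step's reaction energy of 2.5 kcal/mol in electronic energy to -2.2 kcal/mol with zero-point energy. Every vibration keeps some energy even at absolute zero, its zero-point energy; where one molecule splits, some of its vibrations turn into translation and rotation of the two parts, which takes from the product side's zero-point energy. Over 8,144 computed steps of every class in which one molecule becomes two (up to 24 non-hydrogen atoms), the median correction is -3.8 kcal/mol, four in five from -5.0 kcal/mol to -2.4 kcal/mol; a step of an unknown class can go by this: take 3.8 kcal/mol off its electronic reaction energy, give or take 1.4 kcal/mol. The 149 steps counted for this class have their median correction at -4.4 kcal/mol, and four in five of the corrections lie between -4.9 kcal/mol and -3.6 kcal/mol; the step told here stands inside that range. Knowing the class sharpens the estimate: take 4.4 kcal/mol off the electronic reaction energy of a further step to reach the one with zero-point energy, margin 0.8 kcal/mol (how far that range reaches from its median); neither margin says how accurate a reaction energy is at this level: each measures the spread of the correction. For this step the coarser estimate is -1.3 kcal/mol, the computed value -2.2 kcal/mol: 0.9 kcal/mol away, inside the coarser rule's margin of 1.4 kcal/mol. With the class's median instead, 2.5 kcal/mol less 4.4 kcal/mol makes -1.9 kcal/mol, 0.3 kcal/mol away from the computed -2.2 kcal/mol, inside the class's margin of 0.8 kcal/mol; here the class's rule comes nearer.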